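The question is how high the barrier of the step below stands at each of three levels of theory, and how far the number differs from one level to the next.

In the reactant of `c1ccc(-[n:5]2[n:8][n:3][c:2](-c3ccccn3)[n:1]2)cc1>>c1ccc([N-:5][N+:1]#[C:2]c2ccccn2)cc1.[N:8]#[N:3]`, a phenyl group sits on N5 and a pyridine ring sits on C2, joined through the ring carbon next to its nitrogen. N1 stands between these two substituted atoms and is bonded to both, while N8 and N3 complete the five-membered ring on the other side. Two bonds break as drawn: C2-N3 and N5-N8. On the right, N8 and N3 are a separate molecule of dinitrogen. N5 stays on N1 and keeps the phenyl group, with a formal negative charge on N5 and a formal positive charge on N1, and C2 still carries the pyridine ring. As drawn, from left to right, this step is a loss of dinitrogen from a 2,5-disubstituted tetrazole to a nitrile imine.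

The saddle point and the minima on both sides were optimised at B3LYP-D3(BJ)/def2-SVP. The energies at M06-2X/6-311+G(d,p) and at M06-2X/6-31G(d) are single points on those structures. What does each of these two levels do to the barrier, in which direction and by how much? And what barrier stands at each level?

Unless something else is named, an energy here is an electronic energy at B3LYP-D3(BJ)/def2-SVP in the gas phase, and a barrier is counted from the reactant at its lowest located minimum. For the saddle point that takes N8 and N3 away from the ring, set against B3LYP-D3(BJ)/def2-SVP, M06-2X/6-311+G(d,p)//B3LYP-D3(BJ)/def2-SVP raises the barrier, counted from the reactant at its lowest located minimum, by 7.1 kcal/mol, both in electronic energy in the gas phase. For the same saddle point, set against B3LYP-D3(BJ)/def2-SVP, M06-2X/6-31G(d)//B3LYP-D3(BJ)/def2-SVP raises the barrier, counted from the reactant at its lowest located minimum, by 10.2 kcal/mol, both in electronic energy in the gas phase.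

Now the barriers themselves. Breaking C2-N3 and N5-N8 costs a 38.3 kcal/mol barrier in electronic energy above the reactant at its lowest located minimum at B3LYP-D3(BJ)/def2-SVP in the gas phase. The same saddle point carries a 45.3 kcal/mol barrier in electronic energy above the reactant at its lowest located minimum at M06-2X/6-311+G(d,p)//B3LYP-D3(BJ)/def2-SVP in the gas phase. The third figure for this structure is a 48.4 kcal/mol barrier in electronic energy above the reactant at its lowest located minimum at M06-2X/6-31G(d)//B3LYP-D3(BJ)/def2-SVP in the gas phase.

What remains is the energy between the two ends of the step, with `c1ccc(-n2nnc(-c3ccccn3)n2)cc1` on one side and `C(#[N+][N-]c1ccccc1)c1ccccn1` and `N#N` on the other. The step has a 20.3 kcal/mol reaction energy in electronic energy between the separate, relaxed molecules of the two sides at B3LYP-D3(BJ)/def2-SVP in the gas phase. The single points on the same minima give a 19.1 kcal/mol reaction energy in electronic energy between the separate, relaxed molecules of the two sides at M06-2X/6-311+G(d,p)//B3LYP-D3(BJ)/def2-SVP in the gas phase. The remaining entry for the step is a 25.0 kcal/mol reaction energy in electronic energy between the separate, relaxed molecules of the two sides at M06-2X/6-31G(d)//B3LYP-D3(BJ)/def2-SVP in the gas phase.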